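`C[C@H:3](c1ccoc1)[OH:4].CC/[CH:1]=[N:5]/C>>C[C:3](c1ccoc1)=[O:4].CC[CH2:1][NH:5]C`

`COC[C@H:3](C)[OH:4].CC/[CH:1]=[N:5]/C>>COC[C:3](C)=[O:4].CC[CH2:1][NH:5]C`

The two reactions drawn here belong to one class: read from left to right, each is an uncatalysed transfer of two hydrogens from an alcohol to an imine.

One group separates the two structures: on C3, the 3-furyl member carries a 3-furyl group where the methoxymethyl member carries a methoxymethyl group. The 3-furyl group is a five-membered ring with one oxygen, bonded to C3 through a ring carbon that is not adjacent to that oxygen. The methoxymethyl group is bonded to C3 through its methylene carbon, which bears a methoxy oxygen. In each member the alcohol is secondary: C3 also holds a methyl group, H3 and the hydroxyl oxygen O4, which carries H4. The imine is shared by both members: C1 bears an ethyl group and is double-bonded to N5, which bears a methyl group. Two bonds form, H3-C1 and H4-N5, and two break, H3-C3 and O4-H4. C3-O4 rises to a double bond and C1-N5 drops to a single bond. The changed group stands directly on C3, a reacting atom that loses its bond to H3. The products are a ketone, with O4 double-bonded to C3, which keeps the methyl group and the changed group, and, in both members, a secondary amine, in which N5 bears the former H4, the methyl group and a propyl chain attached through C1.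

The numbers compared are barriers at B3LYP-D3(BJ)/def2-SVP in the gas phase; the two barriers have the same kind of zero: the separated molecules; no lower barrier is named where the two lie within 1.0 kcal/mol; both kinds of energy rest on the geometries computed at B3LYP-D3(BJ)/def2-SVP, and the harmonic frequencies are computed there too; 298.15 K and 1 atm, ideal gas, are the conditions of the free energies; the free energy, unlike the electronic energy, counts that two separate molecules give up free motion to reach one saddle point.

In electronic energy the calculation gives 17.6 kcal/mol for the 3-furyl member and 20.6 kcal/mol for the methoxymethyl member, a gap of 3.0 kcal/mol with the 3-furyl member as the lower.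

In free energy the barrier is 27.8 kcal/mol for the 3-furyl member and 30.5 kcal/mol for the methoxymethyl member; the 3-furyl member's is the lower by 2.7 kcal/mol.

Between electronic energy and free energy the two barriers move by +10.2 kcal/mol (the 3-furyl member) and +9.9 kcal/mol (the methoxymethyl member); the methoxymethyl member's barrier less the 3-furyl member's makes a gap of +3.0 kcal/mol before the change and of +2.7 kcal/mol after, a move of 0.3 kcal/mol.

With 192 pairs of 189 reactions of this class counted, a gap moves by 0.4 kcal/mol in the median where a barrier moves by 10.4 kcal/mol (sizes alone), and by 1.0 kcal/mol or less in eight pairs of ten; 103 of the pairs have a gap that is called in electronic energy: in free energy the order is kept in 88 of these, turned round in none and too close to call in 15; this pair is among those counted.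

As for a further pair of this class, the gap in free energy is estimated as the gap in electronic energy, plus or minus 1.0 kcal/mol in eight cases of ten; a barrier by itself moves by 10.4 kcal/mol in the median, at least twice as far as a gap (0.4 kcal/mol); the 1.0 kcal/mol comes from the spread of the gaps' moves and says nothing of the error of the harmonic treatment.

Here the gap moves by 0.3 kcal/mol, which is within the allowance of 1.0 kcal/mol; the pair's order holds: the 3-furyl member has the lower barrier in electronic energy and in free energy.

How often such an estimate holds was counted on some computed cases of the class; for further cases it may hold less often.

The electronic barriers are better taken from ωB97M-V/def2-TZVP, which on the same geometries gives 27.7 kcal/mol for the 3-furyl member and 30.6 kcal/mol for the methoxymethyl member.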